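How far along its path does the saddle point of this step lie, and does the step go with its class?

The ring of atoms in which the bonds change is read from the reaction as drawn: `[N-:2]=[N+:8]=[O:9].COC(=O)[C:4]1=[CH:5]C(=O)C=CC1=O>>COC(=O)[C@@:4]12C(=O)C=CC(=O)[C@@H:5]1[O:9][N:8]=[N:2]2`. The step drawn here, read from left to right, is a 1,3-dipolar cycloaddition of nitrous oxide to an alkene.

At the saddle point the reacting atoms form a ring of five atoms, running N2, N8, O9, C5, C4 and back to N2, and a carbonyl group conjugated with the reacting C4-C5 double bond is s-cis to that bond. Nitrous oxide brings three of these atoms as an open chain. N2 stands at one end of that chain with a formal negative charge, N8 stands in the middle with a formal positive charge, and O9 stands at the other end. The alkene brings the other two atoms, C4 and C5, joined by a double bond.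

That double bond lies in a six-membered carbon ring, which also has two ketone carbonyl groups and a second carbon-carbon double bond; the molecule is a benzoquinone with a methyl ester group on the ring. C4 bears the ester group and is bonded to one ketone carbonyl carbon. C5 bears a hydrogen atom and is bonded to the other ketone carbonyl carbon.

Two bonds form: O9-C5 and N2-C4. C5-C4 drops to a single bond, and O9-N8 drops to a single bond. N2 and N8 are joined by a double bond in the drawings of both sides, and the formal charges of the reactant are absent from the product. No bond breaks in the drawn structures.

In the product, C4 carries the ester carbon, a ketone carbonyl carbon, C5 and N2. C5 carries its hydrogen atom, the other ketone carbonyl carbon, C4 and O9. The bond between C4 and C5 is shared by the carbon ring and the new ring that contains N2, N8 and O9. The second carbon-carbon double bond stands between the two ketone carbonyl carbons on both sides of the reaction.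

A bond's progress is the share made of its change in Wiberg bond order from end to end of the path; the energies, electronic, in the gas phase, at B3LYP-D3(BJ)/def2-SVP, count from the complex of the two partners. This step's barrier is 30.3 kcal/mol and its reaction energy +9.6 kcal/mol. The saddle point has O9-C5 at 1.92 Å (bond order 0.44) and N2-C4 at 2.00 Å (bond order 0.45). On the mean the two forming bonds have come 48% of their way at the saddle point; the 71 steps of its class computed alike show a median of 42%, eight of ten between 39% and 46%: this step lies over the upper end of that span. Up to a reaction energy of +0.9 kcal/mol, their median, these steps make up the half with the lower reaction energies, with saddle points at a median of 40%; the other half at 44%: in this class the bonds have come less far at the saddle points of the steps with the lower reaction energies; this step is of the half with the higher reaction energies. Three classes, computed alike and ordered by their median reaction energies, each with that median and, behind it, the median of how far the bonds have come at its saddle points: a retro-Diels-Alder loss of dinitrogen from a 3,6-dihydropyridazine to a diene, 274 steps: -31.5 kcal/mol, 38%; a 4 pi electrocyclic ring closure of a pentadienyl cation, 43 steps: -19.5 kcal/mol, 29%; this step's class, 71 steps: +0.9 kcal/mol, 42%. In this step's class the bonds have come within 4 points of the class's median in eight of ten or more of the steps: so much to allow for on a next step of the class; less far the lower that next step's reaction energy. For steps of this kind the more reliable ωB97M-V/def2-TZVP puts the reaction energy about 6 kcal/mol lower than B3LYP-D3(BJ)/def2-SVP does, which would make it about +4 kcal/mol for this step. At ωB97M-V/def2-TZVP the median reaction energy for this step's class would be about -5 kcal/mol in place of +0.9 kcal/mol, so over half of the steps counted for it are downhill, not uphill.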